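Study notes, ketene plus aldehyde. In `C[CH:9]=[C:8]=O.CN(C)c1ccc([CH:7]=[O:1])cc1>>CN(C)c1ccc([C@@H:7]2[C@@H:9](C)[C:8](=O)[O:1]2)cc1`, C9-C7 forms, C8-O1 forms, C9-C8 drops to a single bond and C7-O1 drops to a single bond. So two bonds form, none breaks, and no atom passes from one partner to the other.

Now the partners, one at a time. The first is `C[CH:9]=[C:8]=O`, methylketene. C9 carries the methyl group and one hydrogen and is doubly bonded to C8. C8 is also doubly bonded to an oxygen that has no label. That oxygen stays a carbonyl oxygen in the product.

The second is `CN(C)c1ccc([CH:7]=[O:1])cc1`, a benzaldehyde with a dimethylamino group on the ring carbon opposite the formyl group. C7 is the formyl carbon, with one hydrogen on it, and O1 is its oxygen. The benzene ring and the dimethylamino group stay as drawn throughout.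

Next, the product, `C[C@H:9]1[C:8](=O)[O:1][C@@H:7]1c1ccc(N(C)C)cc1`. Here C9 is bonded to C7 and C8 is bonded to O1. Walking round the new ring goes O1 to C8, C8 to C9, C9 to C7, and C7 back to O1. That makes a four-membered lactone ring of three carbons and one oxygen. C8 has three neighbours as drawn: C9, O1 and its carbonyl oxygen. C7 carries the aryl ring, one hydrogen, O1 and C9. C9 carries the methyl group, one hydrogen, C7 and C8. Each of these two carbons has four different groups, so the product has two neighbouring stereocentres, and the drawing gives one definite configuration at each.

What I want to keep from this step: how high is the barrier to this ring closure, and how far does that height differ across the calculations?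

Each number in a solvent rests on single points at the gas-phase geometries, in electronic energy at B3LYP-D3(BJ)/def2-SVP, and is set against the gas phase; the barrier is counted from the complex of the two partners; up to 0.5 kcal/mol counts as about the same. For this step the calculation finds a barrier of 19.6 kcal/mol in the gas phase. The conductor-like model lowers the barrier by 4.9 kcal/mol in acetonitrile and lowers it by 2.4 kcal/mol in toluene. SMD lowers the barrier by 4.9 kcal/mol in acetonitrile and lowers it by 2.3 kcal/mol in toluene. The conductor-like model and SMD lie within 0.5 kcal/mol of each other in the barrier, for each solvent. By charge is meant the IAO charge. The labelled atoms are O1 and C7 of the formyl group and C8 and C9 of the ketene: C9-C7 forms, C8-O1 forms, C9-C8 drops to a single bond and C7-O1 drops to a single bond. Signs aside, the labelled atoms bear 0.22 e less charge at the transition state than at the reactant end of the path. Take 100 steps computed alike whose labelled atoms bear over 0.10 e less charge, signs aside, at the transition state: acetonitrile in the conductor-like model lowers the barrier in 30 of them, leaves it about the same in 35 and raises it in 35; this step is among the 30 with the lower barrier; in SMD acetonitrile lowers this step's barrier.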